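In `N[O:6][CH3:4]` the oxygen O6 carries the methyl carbon C4 on one side and an amino group on the other. In `C[C:3](C)=[CH2:5]` the double bond joins C3, which bears two methyl groups, to C5, a methylene end with no carbon substituent. Three questions can be put to these two drawings: which end of the double bond takes the methyl carbon, which end takes the oxygen, and how high each barrier stands.

Two channels answer the first two questions in opposite ways, and they share half of their bond changes. In each of them the carbon-oxygen bond between C4 and O6 breaks, and the C3-C5 double bond drops to a single bond. The amino group stays on O6 in both products and is part of none of the bonds that change. Each product is one molecule holding all the atoms of both reactants.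

Channel 2 is drawn as `N[O:6][CH3:4].C[C:3](C)=[CH2:5]>>C[C:3](C)([CH2:5][O:6]N)[CH3:4]`. Here C4-C3 forms and O6-C5 forms. The reacting atoms form a ring of four atoms at the transition state, running through C4, C3, C5 and O6. In the product `C[C:3](C)([CH3:4])[CH2:5][O:6]N`, C3 bears three methyl groups, and C5 is a methylene group between C3 and O6.

Channel 1 is drawn as `C[C:3](C)=[CH2:5].N[O:6][CH3:4]>>C[C:3](C)([O:6]N)[CH2:5][CH3:4]`. Here C4-C5 forms and O6-C3 forms. Its transition state also has a ring of four atoms, this one running through C4, C5, C3 and O6. In the product `[CH3:4][CH2:5][C:3](C)(C)[O:6]N`, C5 and C4 make up an ethyl group on C3, and O6 stands on C3 beside the two methyl groups.

The forecaster reasoned that the breaking carbon-oxygen bond would be polarised and that the methyl carbon would behave as an electrophilic fragment and the oxygen as a nucleophilic one. The forecaster thought that the alkene should present its electron-rich end to the methyl carbon and carry positive charge on the other end. In the forecaster's view C5 would be the electron-rich end and C3 would best carry a positive charge. The forecaster reasoned that channel 1 would match this polarisation exactly. Channel 2 was thought to be the reverse, with positive charge on the primary carbon C5. The forecaster argued that the two methyl groups on C3 would also impede a new carbon-carbon bond there. The forecaster expected that channel 1 would have the clearly lower transition state, and it guessed how large the gap would be.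

Energies enter at this point: barriers are counted from the separate reactants, each as the data set optimised it on its own; unless something else is named they are given in electronic energy, in the gas phase, at B3LYP-D3/TZVP. The energies are the RGD1 data set's own, at B3LYP-D3/TZVP; the set assigned each saddle point to its reaction with a trained classifier and reports no path followed from any of them at a DFT level; bond orders and charges are ours, at B3LYP-D3(BJ)/def2-SVP on the data set's geometries. The blind forecast that channel 1 would have the lower barrier holds: the barrier in electronic energy at B3LYP-D3/TZVP in the gas phase (above the separate reactants, each as the data set optimised it on its own) on channel 2, 68.4 kcal/mol, is higher than that on channel 1, 64.3 kcal/mol. On the size of the gap: the blind forecast of 6.0 kcal/mol for the gap by which channel 1 would lie below the other, both barriers taken in electronic energy at B3LYP-D3/TZVP in the gas phase (above the separate reactants, each as the data set optimised it on its own), came out 1.9 kcal/mol too large, which counts as a hit. In the calculation channel 1 has the lower barrier of the two channels told here, and the barrier in electronic energy at B3LYP-D3/TZVP in the gas phase (above the separate reactants, each as the data set optimised it on its own) of channel 2 lies 4.1 kcal/mol above that of channel 1.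

The geometries of the two saddle points come next. The optimised structure of channel 2 has lengths of 2.39 Å for C4-C3 and 1.84 Å for O6-C5 and 2.06 Å for C4-O6 at the transition state of channel 2. Within that ring, C4-O6 at the transition state of channel 2, 2.06 Å, is longer than O6-C5, 1.84 Å. A length alone leaves open how far a bond has changed, and a second measure is needed for that. The bond orders are of Wiberg's kind, in the IAO basis, at B3LYP-D3(BJ)/def2-SVP on the data set's geometries. On that measure C4-C3 stands at 42% of its change in bond order at the transition state of channel 2, O6-C5 stands at 51% of its change in bond order, and C4-O6 stands at 57% of its change in bond order.

The ring of channel 1 can be read in the same two ways. Its saddle point has lengths of 2.34 Å for C4-C5 and 2.00 Å for O6-C3 and 2.09 Å for O6-C4 at the transition state of channel 1. Within this ring, O6-C3 at the transition state of channel 1, 2.00 Å, is shorter than O6-C4, 2.09 Å. In bond order, C4-C5 stands at 42% of its change in bond order at the transition state of channel 1, O6-C3 stands at 37% of its change in bond order, and O6-C4 stands at 56% of its change in bond order. Of the two bonds at O6, at the transition state of channel 1, O6-C4 is further along than O6-C3. Seen between reactants and products, the transition state is central in both channels.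

The two products remain to be set side by side. The reaction energy in electronic energy at B3LYP-D3/TZVP in the gas phase (between the molecules of the two sides, each as the data set optimised it on its own) on channel 2, -23.1 kcal/mol, is higher than that on channel 1, -25.0 kcal/mol.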